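`C[C:9](=[O:8])[C@H:3](c1ccoc1)[SiH:1](C)C>>C/[C:9]([O:8][SiH:1](C)C)=[CH:3]/c1ccoc1`

`CC(=O)[C@H:3]([C:9](C)=[O:8])[SiH:1](C)C>>CC(=O)/[CH:3]=[C:9](/C)[O:8][SiH:1](C)C`

The two reactions drawn here belong to one class: read from left to right, each is a 1,3-shift of a silyl group from carbon to oxygen.

Both reactants share one frame: a dimethylsilyl group, its silicon Si1 bearing two methyl groups and a hydrogen, stands on the carbon C3, and C3 is bonded to the carbonyl carbon C9, which carries a methyl group and the oxygen O8. C3 also keeps one hydrogen from reactant to product. In both reactions Si1-O8 forms and Si1-C3 breaks. C9-O8 drops to a single bond, and C3-C9 rises to a double bond. The one group that is changed stands on C3, an atom that loses its bond to silicon. In the 3-furyl member this group is a furan ring, joined to C3 through a ring carbon that is not bonded to the ring oxygen. That ring has five atoms, one of them oxygen. In the acetyl member it is a second acetyl group, joined to C3 through its own carbonyl carbon, and this carbonyl stays intact. Each product is a silyl enol ether: O8 carries the dimethylsilyl group, C9 carries O8 and the methyl group, and C3 carries its hydrogen and the changed group.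

Both levels use one set of geometries, optimised at B3LYP-D3(BJ)/def2-SVP; a gap is called only where it is larger than 1.0 kcal/mol; a barrier means, for both members, the height above the reactant at its lowest located minimum; the numbers compared are electronic energies in the gas phase. The 3-furyl member's barrier stands at 35.2 kcal/mol and the acetyl member's at 27.6 kcal/mol at B3LYP-D3(BJ)/def2-SVP; between the two lies a gap of 7.6 kcal/mol, the acetyl member being the lower. The barriers at B3LYP-D3(BJ)/def2-TZVP are 33.7 kcal/mol for the 3-furyl member and 26.3 kcal/mol for the acetyl member, a gap of 7.4 kcal/mol with the acetyl member as the lower. From B3LYP-D3(BJ)/def2-SVP to B3LYP-D3(BJ)/def2-TZVP the 3-furyl member's barrier moves by -1.5 kcal/mol and the acetyl member's by -1.3 kcal/mol: the gap (the acetyl member's barrier less the 3-furyl member's) goes from -7.6 kcal/mol to -7.4 kcal/mol and so moves by 0.2 kcal/mol. For the 196 pairs counted in this class, which 185 reactions make up, the median size of a barrier's move is 1.6 kcal/mol, that of a gap's move 0.4 kcal/mol; 0.7 kcal/mol or less is the move of eight gaps in ten; of the 127 pairs whose gap is called at B3LYP-D3(BJ)/def2-SVP, the order at B3LYP-D3(BJ)/def2-TZVP is the same in 115, the reverse in none and too close to call in 12; this pair is one of those counted. For a further pair of this class, the gap at B3LYP-D3(BJ)/def2-SVP carries over to B3LYP-D3(BJ)/def2-TZVP as it is, within 0.7 kcal/mol in eight cases of ten; a barrier by itself moves by 1.6 kcal/mol in the median, at least twice as far as a gap (0.4 kcal/mol); these numbers leave aside how near either level comes to the truth. Here the gap moves by 0.2 kcal/mol, which is within the allowance of 0.7 kcal/mol; the acetyl member has the lower barrier at B3LYP-D3(BJ)/def2-SVP and at B3LYP-D3(BJ)/def2-TZVP alike: the order holds.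

How often such an estimate holds was counted on some computed cases of the class; for further cases it may hold less often.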